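Faced with `O/[CH:8]=[CH:5]\[CH3:9].N[N:4]=[O:3]>>N[N:4]([OH:3])[CH:5]1[CH:8](O)[CH2:9]1` on our board, the forecaster thought of an ene-type addition of the nitroso group across the double bond.

Let us read the drawing before we go on. C8 carries the hydroxyl group and is double-bonded to C5, and C5 carries the methyl carbon C9, which holds H9. N4 carries the amino group and is double-bonded to O3. In the product N4 is bonded to C5, the former H9 is bonded to O3, and C5, C8 and C9 make a three-membered ring. Three bonds form, N4-C5, O3-H9 and C8-C9, and one breaks, C9-H9. N4-O3 drops to a single bond and C8-C5 drops to a single bond.

The forecaster argued that the electron pair freed by the carbon-hydrogen cleavage would forge a new carbon-carbon bond and would leave no alkene behind. Closing such a ring while breaking what the forecaster mistook for an unactivated bond on a methyl group (the bond is in fact allylic) should be costly, so the barrier should stand above that of an ordinary ene process. For the saddle point, the forecaster pictured N4-C5 as a bond partly formed, at a distance typical of a nitrogen-carbon bond in a concerted addition. The forecaster reasoned that the hydrogen transfer from C9 to O3 would be advanced, since the ring could close only once C9 began to release H9. It expected ring closure and hydrogen loss to demand substantial distortion of the reactant. The forecaster concluded that the transition state should lie late and should resemble the ring product.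

Now we step over to the calculation and name the two molecules. Partner A is `[CH3:9]/[CH:5]=[CH:8]\O`, which bears C5, H9, C8 and C9, and partner B is `N[N:4]=[O:3]`, which bears O3 and N4. Where do the frontier orbitals stand? On the board go the HOMO of partner A at -5.9 eV at B3LYP-D3(BJ)/def2-SVP and the LUMO of partner B at -1.1 eV at B3LYP-D3(BJ)/def2-SVP. For the opposite pairing we write the HOMO of partner B at -6.4 eV at B3LYP-D3(BJ)/def2-SVP and the LUMO of partner A at 1.1 eV at B3LYP-D3(BJ)/def2-SVP. The gap from the HOMO of partner A to the LUMO of partner B at B3LYP-D3(BJ)/def2-SVP, 4.8 eV, is smaller than the gap from the HOMO of partner B to the LUMO of partner A at B3LYP-D3(BJ)/def2-SVP, 7.5 eV. Does charge move between the partners at the saddle point? By bond order is meant the Wiberg bond order in the IAO basis, by charge the IAO charge, at B3LYP-D3(BJ)/def2-SVP. In the calculation, partner A has given up 0.45 e of charge at the transition state, and partner B has taken up 0.45 e of charge at the transition state.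

Now the height of the climb. What follows is electronic energy at ωB97M-V/def2-TZVP on geometries from B3LYP-D3(BJ)/def2-SVP in the gas phase wherever nothing else is named, with each barrier counted from the separated molecules. In the computed profile, the barrier in electronic energy above the separated molecules in the gas phase, always with the saddle point and the minima on both sides as optimised at B3LYP-D3(BJ)/def2-SVP, comes to 66.7 kcal/mol at B3LYP-D3(BJ)/def2-SVP, 71.4 kcal/mol at M06-2X/def2-TZVP and 72.9 kcal/mol at ωB97M-V/def2-TZVP. The blind forecast of 55.0 kcal/mol for the barrier in electronic energy above the separated molecules at ωB97M-V/def2-TZVP//B3LYP-D3(BJ)/def2-SVP in the gas phase was 17.9 kcal/mol too low.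

We look at the saddle point itself, where the reacting atoms make a ring of six atoms. It carries a single imaginary frequency of 1227i cm-1, and the path has a single stage. Which motions make up that mode? Of the stretching of the four forming and breaking bonds in the imaginary mode, O3-H9 makes up 57%, and of the stretching of the four forming and breaking bonds in the imaginary mode, C9-H9 makes up 42%. For the two remaining bonds, of the stretching of the four forming and breaking bonds in the imaginary mode, C8-C9 makes up 1%, and of the stretching of the four forming and breaking bonds in the imaginary mode, N4-C5 makes up 0%.

We take the distances one bond at a time, beginning with the bond to nitrogen. The optimised structure has N4-C5 at 1.49 Å at the transition state, set beside N4-C5 at 1.44 Å at the product end of the path. The blind forecast of 2.05 Å for N4-C5 at the transition state was 0.56 Å too long.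

Now the hydrogen in transit between the carbon and the oxygen. On its carbon side we read C9-H9 at 1.10 Å at the reactant end of the path and C9-H9 at 1.31 Å at the transition state. On its oxygen side the saddle point has O3-H9 at 1.34 Å, with O3-H9 at 0.98 Å at the product end of the path. The blind forecast of 1.30 Å for O3-H9 at the transition state was 0.04 Å too short, which counts as a hit.

The ring closure remains, and the computed geometry has C8-C9 at 2.21 Å next to C8-C9 at 1.52 Å at the product end of the path.

How far has each bond come, then? The forming bond to nitrogen carries an N4-C5 bond order of 0.93 at the transition state, and N4-C5 stands at 92% of its change in bond order. N4-C5 is further along than O3-H9 at the transition state, and at the transition state, C8-C9 is less advanced than N4-C5. For the hydrogen, O3-H9 stands at 43% of its change in bond order at the transition state, and C9-H9 stands at 43% of its change in bond order. For the ring closure, C8-C9 stands at 34% of its change in bond order. The whole set shows a synchronicity of 0.76 at the transition state, and the four forming and breaking bonds have made 53% of their change in bond order on average at the transition state. As for the look of the saddle point, the blind forecast that the transition state would be late does not hold: the transition state is central.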